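The bonds to be made and broken are read from the labels of the drawn reaction `CC(C)[C:3](=[CH2:6])[N-:8][N+:4]#[C:9]c1ccccc1>>CC(C)[C:3]1=[N:8][N:4]=[C:9](c2ccccc2)[CH2:6]1`. The step drawn here, read from left to right, is a 1,5-electrocyclisation of an N-vinyl nitrile imine. One bond is made, C9-C6, and none is broken outright; the other changes are changes of order between atoms that stay bonded. The reactant is one open-chain molecule, and its reacting atoms form an unbranched run: C6, C3, N8, N4, C9. C6 is a methylene end, joined by a double bond to C3. C3 also carries the isopropyl group and is bonded to N8. N8 bears the formal negative charge and is joined by a single bond to N4. N4 bears the formal positive charge and is joined by a triple bond to C9. C9 carries the phenyl group, attached through one of that group's ring carbons. The two ends of the run, C6 and C9, have no bond between them in the reactant. C9-C6 forms and closes the chain. C3-C6 drops to a single bond. N8-C3 rises to a double bond. C9-N4 drops to a double bond. N8-N4 is drawn as a single bond on both sides of the arrow. No hydrogen changes its place in this step. The product is a neutral five-membered ring of C3, N8, N4, C9 and C6, with both formal charges gone; C6 now stands in the ring as a methylene carbon between C3 and C9, C3 bears the isopropyl group and C9 the phenyl group. Counted from the reactant at its lowest located minimum: electronic energies, gas phase, geometries from B3LYP-D3(BJ)/def2-SVP throughout. 17.2 kcal/mol at B3LYP-D3(BJ)/def2-SVP, 16.1 kcal/mol at B3LYP-D3(BJ)/def2-TZVP: this step's barrier moves by -1.1 kcal/mol between the two. The 100 steps of its class computed alike show -1.2 kcal/mol in the median for that change, eight of ten between -1.5 kcal/mol and -0.8 kcal/mol: this step lies inside that span. The barrier at B3LYP-D3(BJ)/def2-SVP with the class's median added came within 0.4 kcal/mol of the barrier at B3LYP-D3(BJ)/def2-TZVP in eight of ten or more of these steps: allow for as much on a next step of the class. For this step too the sum came within the allowance: 16.0 kcal/mol, 0.1 kcal/mol from its barrier at B3LYP-D3(BJ)/def2-TZVP; taken as it is, the barrier at B3LYP-D3(BJ)/def2-SVP misses that at B3LYP-D3(BJ)/def2-TZVP by 1.1 kcal/mol; this step is itself among the 100 steps counted.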